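Here are the bonds you have to make and break in `C1CC1[CH2:3][OH:1].CC/[CH:6]=[N:4]/C>>C1CC1[CH:3]=[O:1].CC[CH2:6][NH:4]C`: H3-C6 and H1-N4 form, H3-C3 and O1-H1 break. So H3 travels from C3 to C6, and H1 travels from O1 to N4. In the same step, C3-O1 rises to a double bond and C6-N4 drops to a single bond. The alcohol also carries a three-membered carbon ring, drawn unchanged on both sides.

The step drawn here, read from left to right, is an uncatalysed transfer of two hydrogens from an alcohol to an imine.

Where does the geometry come from? The saddle point and the minima on both sides were optimised at B3LYP-D3(BJ)/def2-SVP, and every other level you meet today is a single point on those structures. That leaves three questions open for you. How high is the barrier? What reaction energy comes with it? And how far do these numbers differ from level to level?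

Unless something else is named, an energy here is an electronic energy at B3LYP-D3(BJ)/def2-SVP in the gas phase and a barrier is counted from the separated molecules.

How high is the barrier, then? At the geometry's own level, the calculation arrives at a 19.5 kcal/mol barrier at B3LYP-D3(BJ)/def2-SVP in the gas phase, in electronic energy, above the separated molecules. Beside it stands a reaction energy of -7.7 kcal/mol at B3LYP-D3(BJ)/def2-SVP in the gas phase, in electronic energy, between the separate, relaxed molecules of the two sides.

Now keep those geometries and take the next level. What do you get for the barrier? On the same geometries you get a 26.0 kcal/mol barrier at B3LYP/def2-SVP//B3LYP-D3(BJ)/def2-SVP in the gas phase, in electronic energy, above the separated molecules. With it comes a reaction energy of -7.3 kcal/mol at B3LYP/def2-SVP//B3LYP-D3(BJ)/def2-SVP in the gas phase, in electronic energy, between the separate, relaxed molecules of the two sides. And the shift? Going from B3LYP-D3(BJ)/def2-SVP to B3LYP/def2-SVP//B3LYP-D3(BJ)/def2-SVP, in electronic energy in the gas phase, raises the barrier, counted from the separated molecules, by 6.5 kcal/mol.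

Next, take another functional, with the basis set unchanged. Here the step has an 18.2 kcal/mol barrier at PBE0-D3(BJ)/def2-SVP//B3LYP-D3(BJ)/def2-SVP in the gas phase, in electronic energy, above the separated molecules. Its companion is a reaction energy of -7.6 kcal/mol at PBE0-D3(BJ)/def2-SVP//B3LYP-D3(BJ)/def2-SVP in the gas phase, in electronic energy, between the separate, relaxed molecules of the two sides. What is the shift this time? Going from B3LYP-D3(BJ)/def2-SVP to PBE0-D3(BJ)/def2-SVP//B3LYP-D3(BJ)/def2-SVP, in electronic energy in the gas phase, lowers the barrier, counted from the separated molecules, by 1.3 kcal/mol.

One more functional remains, so turn to that. On those geometries the step now has a 23.3 kcal/mol barrier at ωB97X-D/def2-SVP//B3LYP-D3(BJ)/def2-SVP in the gas phase, in electronic energy, above the separated molecules. You can set beside it a reaction energy of -8.2 kcal/mol at ωB97X-D/def2-SVP//B3LYP-D3(BJ)/def2-SVP in the gas phase, in electronic energy, between the separate, relaxed molecules of the two sides. How does that stand against your starting point? Going from B3LYP-D3(BJ)/def2-SVP to ωB97X-D/def2-SVP//B3LYP-D3(BJ)/def2-SVP, in electronic energy in the gas phase, raises the barrier, counted from the separated molecules, by 3.8 kcal/mol.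

Finally, keep that functional and change the basis set. What do you find on these structures? On the same geometries you now have a 27.1 kcal/mol barrier at ωB97X-D/def2-TZVP//B3LYP-D3(BJ)/def2-SVP in the gas phase, in electronic energy, above the separated molecules. For the two sides you have a reaction energy of -6.4 kcal/mol at ωB97X-D/def2-TZVP//B3LYP-D3(BJ)/def2-SVP in the gas phase, in electronic energy, between the separate, relaxed molecules of the two sides. One shift is left to write down: going from B3LYP-D3(BJ)/def2-SVP to ωB97X-D/def2-TZVP//B3LYP-D3(BJ)/def2-SVP, in electronic energy in the gas phase, raises the barrier, counted from the separated molecules, by 7.6 kcal/mol.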